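`C1CC1[N+:9](=[CH2:1])[O-:4].CCC[C:7]#[C:6]C`

A cyclopropyl group sits on N9, next to the unsubstituted methylene end C1 and the formally negative oxygen O4, in the reaction `C1CC1[N+:9](=[CH2:1])[O-:4].CCC[C:7]#[C:6]C>>CCC[C:7]1=[C:6](C)[O:4][N:9](C2CC2)[CH2:1]1`. N9 carries the formal positive charge. On the triple bond, C7 bears a propyl group and C6 a methyl group. The drawn product closes a five-membered ring through the new bonds C1-C7 and O4-C6. C1-N9 drops to a single bond, and the C7-C6 triple bond becomes a ring double bond. As drawn, from left to right, this step is a 1,3-dipolar cycloaddition of a nitrone to an alkyne.

From these structures one would expect the alkyl groups on C6 and C7 to give the triple bond no electronic activation. The forecaster judged alkynes poorer partners than activated alkenes, because an unpolarized triple bond would have no conjugating group to stabilize its electrons. The forecaster expected a fairly large frontier orbital gap between the two partners, and it reasoned that the barrier would lie above that of a comparable electron-poor alkene partner. For the energy of the whole step, the forecaster expected a clearly exothermic result, because the product would keep a double bond in its ring; it expected more energy to be released than with an alkene partner.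

How high, then, is the saddle point? Energies are given in electronic energy at ωB97M-V/def2-TZVP//B3LYP-D3(BJ)/def2-SVP in the gas phase and a barrier is counted from the separated molecules, unless something else is named. The calculation gives a 15.6 kcal/mol barrier at ωB97M-V/def2-TZVP//B3LYP-D3(BJ)/def2-SVP in the gas phase, in electronic energy, above the separated molecules. The blind forecast of 18.0 kcal/mol for the barrier in electronic energy above the separated molecules at ωB97M-V/def2-TZVP//B3LYP-D3(BJ)/def2-SVP in the gas phase was 2.4 kcal/mol too high.

A second zero lies at the reactant end of the path, where the two partners form a complex. The climb from there comes to a 20.4 kcal/mol barrier at ωB97M-V/def2-TZVP//B3LYP-D3(BJ)/def2-SVP in the gas phase, in electronic energy, above the complex of the two partners. At the level of the geometries, the gap between the two zeros has a figure of its own. Counted from the complex of the two partners the barrier in electronic energy at B3LYP-D3(BJ)/def2-SVP in the gas phase is 6.6 kcal/mol higher than counted from the separated molecules. One caution: in a basis of this size each partner borrows the other's basis functions once the two are close, which lowers the complex and the transition state by a few kcal/mol against the separated molecules (basis-set superposition).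

The second variable is the level of theory. Keeping the structures of the saddle point and of the minima on both sides as B3LYP-D3(BJ)/def2-SVP gave them, the barrier in electronic energy above the separated molecules in the gas phase is 10.9 kcal/mol at B3LYP-D3(BJ)/def2-SVP, 17.3 kcal/mol at M06-2X/def2-TZVP, 13.5 kcal/mol at ωB97X-D/def2-SVP, 17.4 kcal/mol at ωB97X-D/def2-TZVP and 15.6 kcal/mol at ωB97M-V/def2-TZVP. Each of these values can be read against the level that supplied the geometries. Set against B3LYP-D3(BJ)/def2-SVP, ωB97X-D/def2-SVP//B3LYP-D3(BJ)/def2-SVP raises the barrier, counted from the separated molecules, by 2.6 kcal/mol; both barriers are in electronic energy in the gas phase. Set against B3LYP-D3(BJ)/def2-SVP, ωB97X-D/def2-TZVP//B3LYP-D3(BJ)/def2-SVP raises the barrier, counted from the separated molecules, by 6.5 kcal/mol; both barriers are in electronic energy in the gas phase. In the same comparison, set against B3LYP-D3(BJ)/def2-SVP, M06-2X/def2-TZVP//B3LYP-D3(BJ)/def2-SVP raises the barrier, counted from the separated molecules, by 6.4 kcal/mol; both barriers are in electronic energy in the gas phase.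

What remains is where the step leads. The step delivers a reaction energy of -50.6 kcal/mol at ωB97M-V/def2-TZVP//B3LYP-D3(BJ)/def2-SVP in the gas phase, in electronic energy, between the separate, relaxed molecules of the two sides. The blind forecast of -40.0 kcal/mol for the reaction energy in electronic energy between the separate, relaxed molecules of the two sides at ωB97M-V/def2-TZVP//B3LYP-D3(BJ)/def2-SVP in the gas phase was 10.6 kcal/mol too high. The path has a reaction energy of -40.2 kcal/mol at ωB97M-V/def2-TZVP//B3LYP-D3(BJ)/def2-SVP in the gas phase, in electronic energy, between the minima at the two ends of the path. The path also has a reaction energy of -36.8 kcal/mol at B3LYP-D3(BJ)/def2-SVP in the gas phase, in electronic energy, between the minima at the two ends of the path.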